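I start with the drawing: `COc1ccc([C@H:9]([CH:6]=[CH2:4])[O:8][C:2](C(F)(F)F)=[NH:5])cc1>>COc1ccc(/[CH:9]=[CH:6]/[CH2:4][NH:5][C:2](C(F)(F)F)=[O:8])cc1`. C9 bears the methoxy-bearing aryl ring and O8. O8 links C9 to C2. C2 carries the trifluoromethyl group and the imine nitrogen N5. C6 and C4 form the vinyl group on C9, with C4 as its methylene end. I read off the changes. N5-C4 forms and O8-C9 breaks. C2-O8 rises to a double bond, and so does C9-C6. N5-C2 drops to a single bond, and so does C6-C4. The step drawn here, read from left to right, is a [3,3]-sigmatropic rearrangement of an allylic imidate to an amide (the Overman type). At the saddle point the reacting atoms form a ring of six atoms, in a chair.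

Now the forecaster's view. The forecaster reasoned that positive character would build at C9 and that the aryl ring would stabilise it. It reasoned that the trifluoromethyl group would make C2 electron-poor and help N5 reach C4. The forecaster concluded that both effects should put the barrier under that of the unsubstituted parent. The forecaster judged that swapping the imidate's bonds for the amide's would make the step exothermic. It expected the new alkene's conjugation with the aryl ring to add further stabilisation.

I need an energy now. What follows is electronic energy at ωB97M-V/def2-TZVP on geometries from B3LYP-D3(BJ)/def2-SVP in the gas phase, with each barrier counted from the reactant at its lowest located minimum, wherever nothing else is named. The saddle point stands at a 31.7 kcal/mol barrier in electronic energy above the reactant at its lowest located minimum at ωB97M-V/def2-TZVP//B3LYP-D3(BJ)/def2-SVP in the gas phase. Concerning the climb, the blind forecast of 23.0 kcal/mol for the barrier in electronic energy above the reactant at its lowest located minimum at ωB97M-V/def2-TZVP//B3LYP-D3(BJ)/def2-SVP in the gas phase turned out 8.7 kcal/mol too low.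

I change the kind of energy next. Zero-point energy brings a 30.5 kcal/mol barrier in electronic energy with zero-point energy above the reactant at its lowest located minimum at ωB97M-V/def2-TZVP//B3LYP-D3(BJ)/def2-SVP in the gas phase. Enthalpy brings a 30.2 kcal/mol barrier in enthalpy above the reactant at its lowest located minimum at ωB97M-V/def2-TZVP//B3LYP-D3(BJ)/def2-SVP in the gas phase. Free energy gives a 31.3 kcal/mol barrier in free energy (harmonic, 1 atm) above the reactant at its lowest located minimum at ωB97M-V/def2-TZVP//B3LYP-D3(BJ)/def2-SVP in the gas phase. The treatment of low modes gives a 31.0 kcal/mol barrier in free energy (low modes after Grimme, 1 atm) above the reactant at its lowest located minimum at ωB97M-V/def2-TZVP//B3LYP-D3(BJ)/def2-SVP in the gas phase. For dissolved species, the standard state is the fixed reference concentration to which a free energy refers. I switch to that state and get a 31.3 kcal/mol barrier in free energy (harmonic, 1 M) above the reactant at its lowest located minimum at ωB97M-V/def2-TZVP//B3LYP-D3(BJ)/def2-SVP in the gas phase. With the low modes treated again, I reach a 31.0 kcal/mol barrier in free energy (low modes after Grimme, 1 M) above the reactant at its lowest located minimum at ωB97M-V/def2-TZVP//B3LYP-D3(BJ)/def2-SVP in the gas phase.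

Now I keep the geometries and change the level. On the geometries optimised at B3LYP-D3(BJ)/def2-SVP, the saddle point's and those of the minima on both sides, the barrier in electronic energy above the reactant at its lowest located minimum in the gas phase comes to 25.3 kcal/mol at B3LYP-D3(BJ)/def2-SVP, 30.2 kcal/mol at PBE0-D3(BJ)/def2-SVP, 33.9 kcal/mol at ωB97X-D/def2-SVP and 31.7 kcal/mol at ωB97M-V/def2-TZVP. I take each shift in turn. Set against B3LYP-D3(BJ)/def2-SVP, PBE0-D3(BJ)/def2-SVP//B3LYP-D3(BJ)/def2-SVP raises the barrier, counted from the reactant at its lowest located minimum, by 4.9 kcal/mol; both barriers are in electronic energy in the gas phase. Next, set against B3LYP-D3(BJ)/def2-SVP, ωB97X-D/def2-SVP//B3LYP-D3(BJ)/def2-SVP raises the barrier, counted from the reactant at its lowest located minimum, by 8.6 kcal/mol; both barriers are in electronic energy in the gas phase.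

I add the continuum models last. Toluene comes first: going from the gas phase to a conductor-like polarizable continuum model of toluene at B3LYP-D3(BJ)/def2-SVP, in electronic energy, lowers the barrier, counted from the reactant at its lowest located minimum, by 2.4 kcal/mol. Its second model comes next: going from the gas phase to the SMD (solvation model based on density) continuum model of toluene at B3LYP-D3(BJ)/def2-SVP, in electronic energy, lowers the barrier, counted from the reactant at its lowest located minimum, by 2.6 kcal/mol. Then I turn to acetonitrile: going from the gas phase to a conductor-like polarizable continuum model of acetonitrile at B3LYP-D3(BJ)/def2-SVP, in electronic energy, lowers the barrier, counted from the reactant at its lowest located minimum, by 4.5 kcal/mol. The last model completes the set: going from the gas phase to the SMD (solvation model based on density) continuum model of acetonitrile at B3LYP-D3(BJ)/def2-SVP, in electronic energy, lowers the barrier, counted from the reactant at its lowest located minimum, by 4.8 kcal/mol.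

Where does the step lead? The path ends with a reaction energy that comes to -19.0 kcal/mol in electronic energy between the minima at the two ends of the path at ωB97M-V/def2-TZVP//B3LYP-D3(BJ)/def2-SVP in the gas phase. The step shows a reaction energy that comes to -18.8 kcal/mol in electronic energy between the reactant and the product, each at its lowest located minimum at ωB97M-V/def2-TZVP//B3LYP-D3(BJ)/def2-SVP in the gas phase. The geometry's own level gives a reaction energy that comes to -23.3 kcal/mol in electronic energy between the minima at the two ends of the path at B3LYP-D3(BJ)/def2-SVP in the gas phase. On where the step ends, the blind forecast of -17.0 kcal/mol for the reaction energy in electronic energy between the reactant and the product, each at its lowest located minimum at ωB97M-V/def2-TZVP//B3LYP-D3(BJ)/def2-SVP in the gas phase turned out 1.8 kcal/mol too high, which counts as a hit.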